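Here are two reactions as drawn: `Cn1[cH:11][n:4][c:12]([CH3:14])[cH:5]1>>C[N+]1=[CH:11][NH:4][C:12](=[CH2:14])[CH-:5]1` is the first reaction and `C[CH3:9].C[C@H:13]1N[C@@H](N)C[O:3]1>>C[CH2:9][CH:13](C)NC(N)C[OH:3]` is the second reaction. They share no molecule, and I read them one at a time, the way I read any scheme before I look at an energy.

The first reaction starts from a single molecule, `Cn1[cH:11][n:4][c:12]([CH3:14])[cH:5]1`. It is an imidazole, a five-membered ring with two nitrogens and three carbons. One nitrogen carries a methyl group. The other nitrogen is N4, which carries no substituent and sits between C11 and C12. C12 bears the other methyl group, whose carbon is C14, and H14 is one of the hydrogens on C14. C5 is the ring carbon that joins C12 to the methylated nitrogen.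

What changes is a hydrogen shift inside this one molecule. C14-H14 breaks and N4-H14 forms, which carries the hydrogen from the methyl carbon to the bare ring nitrogen. The drawn bonds adjust around it. C12-C14 rises to a double bond, which leaves a methylene group standing outside the ring. C12-C5 drops to a single bond, and C11-N4 drops to a single bond too. The product `C[N+]1=[CH:11][NH:4][C:12](=[CH2:14])[CH-:5]1` keeps the ring and every atom, and it is drawn with two formal charges that are new: a positive one on the methylated nitrogen, now doubly bonded to C11, and a negative one on C5.

How high is the barrier to this shift, and what happens to it on the way from electronic energy to free energy? All barriers here stand at ωB97M-V/def2-TZVP on geometries from B3LYP-D3(BJ)/def2-SVP in the gas phase; the first reaction's barriers are counted from the minimum at the reactant end of the path, the second's from the separated molecules. The frequencies at B3LYP-D3(BJ)/def2-SVP give the zero-point and thermal terms; the temperature is 298.15 K. From electronic energy to free energy, the first reaction's barrier in kcal/mol reads 81.8, 77.6 (zero-point energy added), 77.5 (enthalpy), 77.9 (free energy, harmonic, 1 atm), 77.9 (free energy, low modes after Grimme, 1 M).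

The second reaction takes two molecules. One is ethane, `C[CH3:9]`, in which C9 is one of the two carbons and H9 one of its hydrogens. The other is `C[C@H:13]1N[C@@H](N)C[O:3]1`, a saturated five-membered ring with one oxygen and one nitrogen in it. Going round that ring, O3 is bonded to C13, which bears a methyl group and is bonded on its other side to the ring nitrogen. That nitrogen carries a hydrogen. Next comes a carbon with an amino group on it, and a methylene group closes the ring back to O3.

Here the ethane is added across a ring bond. C9-H9 breaks in the ethane and C13-O3 breaks in the ring. C13-C9 forms and O3-H9 forms. Two bonds break and two bonds form. At the transition state the reacting atoms C9, H9, O3 and C13 form a ring of four atoms. The product `C[CH2:9][CH:13](C)NC(N)C[OH:3]` is an open chain. O3 now carries the former H9 as a hydroxyl group at one end, and C13 holds an ethyl group, its methyl group and the nitrogen. The amino group is untouched, the ring is gone, and two molecules have become one.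

What do the same five kinds of energy give for this addition? From electronic energy to free energy, the second reaction's barrier in kcal/mol reads 69.5, 66.3 (zero-point energy added), 66.1 (enthalpy), 76.9 (free energy, harmonic, 1 atm), 75.0 (free energy, low modes after Grimme, 1 M).

Now the two side by side. To begin with what goes in, two molecules go into the second reaction, one into the first reaction; in both a hydrogen is among the atoms whose bonds form or break. The drawings show other points of likeness and of difference. In both, the hydrogen leaves a carbon and ends on a heteroatom, nitrogen in the first reaction and oxygen in the second reaction. The first reaction keeps its ring and acquires formal charges. The second reaction opens its ring, makes a new carbon-carbon bond and stays free of formal charge.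

What does zero-point energy do to each barrier? In the calculation, zero-point energy shifts the first reaction's barrier by -4.2 kcal/mol and the second reaction's by -3.2 kcal/mol; 1.0 kcal/mol lies between the two steps, and the lower one is the first reaction's. Among the steps of each series, the step that moves the barrier most is zero-point energy in the first reaction (-4.2 kcal/mol) and the entropy term in the second (+10.8 kcal/mol). Set side by side, going from enthalpy to free energy (harmonic, 1 atm) moves the second reaction's barrier by +10.8 kcal/mol and the first reaction's by +0.4 kcal/mol: the second reaction's step is the higher by 10.4 kcal/mol. The final entry of each series also changes the standard state. From 1 atm to 1 M: the second reaction's free-energy barrier, in which two molecules become one saddle point, falls by 1.9 kcal/mol at 298.15 K (RT ln 24.46); the first reaction's, in which one species goes in, stays as it is. Where does all this leave the two barriers against each other? As computed, in electronic energy the first reaction's barrier is the higher by 12.3 kcal/mol, in free energy (low modes after Grimme, 1 M) by 2.9 kcal/mol: the gap has shrunk by 9.4 kcal/mol. Is this pair alone in its step from enthalpy to free energy? The step from enthalpy to free energy is the higher for the reaction from two molecules, as in 100 of 100 pairs of this kind. Where two molecules must meet, the saddle point has less freedom of motion than the separate molecules; the entropy lost, times the temperature, adds to the free-energy barrier.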